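`C[Si](C)(C)[N:2]=[N+:5]=[N-:6].CC(=O)O[CH:7]=[CH2:3]`

How do I read this step, from its structures through to its reaction energy?

Start with the ring of five atoms in which the bonds change: N2, N5 and N6 of the azide chain, joined to C7 and C3 of the alkene, as drawn in `C[Si](C)(C)[N:2]=[N+:5]=[N-:6].CC(=O)O[CH:7]=[CH2:3]>>CC(=O)O[C@@H:7]1[N:2]([Si](C)(C)C)[N:5]=[N:6][CH2:3]1`.

The step drawn here, read from left to right, is a 1,3-dipolar cycloaddition of an azide to an alkene.

The left side holds two molecules. The azide `C[Si](C)(C)[N:2]=[N+:5]=[N-:6]` is trimethylsilyl azide, a chain of three nitrogens: N2 carries the silicon, N5 in the middle bears a formal plus charge, and N6 at the end bears a formal minus charge. The alkene `[CH2:3]=[CH:7]OC(C)=O` is vinyl acetate: C7 carries the acetate oxygen, C3 is the methylene end, and a double bond joins the two carbons.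

The right side holds one molecule, `CC(=O)O[C@H:7]1[CH2:3][N:6]=[N:5][N:2]1[Si](C)(C)C`, a triazoline. N2-C7 forms, a new bond from the silicon-bearing nitrogen to the acetate-bearing carbon. N6-C3 forms as well, a new bond from the far end of the azide chain to the methylene carbon. N2-N5 drops to a single bond, and C7-C3 drops to a single bond. The drawing shows no bond that breaks outright. The formal charges on N5 and N6 are gone from the right side. C7 is a stereocentre in the product, drawn with one configuration.

A reaction energy here is the product side's energy less the reactant side's, taken between the separate, relaxed molecules of the two sides; in this class two molecules become one; energies, geometries and harmonic frequencies alike come from B3LYP-D3(BJ)/def2-SVP, gas phase; each species counts as an ideal gas at 1 atm, 298.15 K. A correction of +18.8 kcal/mol leads from this step's reaction energy of -27.0 kcal/mol in electronic energy to -8.2 kcal/mol in free energy. Two molecules end as one, so free motion has turned into vibration: the entropy term alone comes to +16.0 kcal/mol; the remaining +2.8 kcal/mol of the correction comes from zero-point energy and thermal enthalpy. Over all 22,021 computed steps in which two molecules become one, whatever their class, none larger than 28 non-hydrogen atoms, +18.1 kcal/mol is the median correction, and from +16.1 kcal/mol to +19.7 kcal/mol lie four in five; for a step whose class is not counted, that gives: electronic reaction energy plus 18.1 kcal/mol, margin 2.0 kcal/mol. That margin comes from the classes counted, most of them cycloadditions, and does not hold for every class: many steps that join two molecules add only about 15 kcal/mol. Set apart as this class, 636 counted steps show a median correction of +17.5 kcal/mol, with +16.6 kcal/mol to +18.5 kcal/mol for four in five; the step told here stands over that range. The class's rule gives a further step's reaction energy in free energy as its electronic reaction energy plus 17.5 kcal/mol, give or take 1.0 kcal/mol (how far that range reaches from its median); such a margin covers the correction alone and says nothing of how accurate either reaction energy is. On this step the coarser rule gives -8.9 kcal/mol against -8.2 kcal/mol computed: 0.7 kcal/mol apart, inside the coarser rule's margin of 2.0 kcal/mol. The class's rule yields -27.0 kcal/mol plus 17.5 kcal/mol, that is -9.5 kcal/mol, and leaves 1.3 kcal/mol to the computed -8.2 kcal/mol: outside the class's margin of 1.0 kcal/mol; the nearer estimate is the coarser one.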